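I start at the reactant end of the path, with every bond still as drawn on the left. The step is `CC(=O)O[C:9](=[CH2:4])[CH-:1][N+:3]#[C:5]C>>CC(=O)O[C:9]1=[CH:1][N:3]=[C:5](C)[CH2:4]1`. The step drawn here, read from left to right, is a 1,5-electrocyclisation of a C-vinyl nitrile ylide.

I read the left side atom by atom. C9 carries an acetoxy group through its ester oxygen. C9 is double-bonded to C4, the methylene end. C9 is also single-bonded to C1. C1 carries one hydrogen and the formal negative charge. C1 is bonded to N3, which carries the formal positive charge. N3 is triple-bonded to C5, and C5 carries a methyl group. That gives me a chain of five atoms: C4, C9, C1, N3, C5.

Now the right side. C4 and C5 are joined, so a ring closes. The product has a five-membered ring with one nitrogen atom, and both formal charges are gone. I write down the drawn changes. C5-C4 forms. C1-C9 rises to a double bond. C9-C4 drops to a single bond. C5-N3 goes from triple to double in the drawing. C1-N3 is drawn single on both sides. The methyl group and the acetoxy group stay on their carbons in both drawings.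

I fix my terms. Bond orders are Wiberg bond orders in the IAO basis and charges are IAO charges. The level is B3LYP-D3(BJ)/def2-SVP in the gas phase and the energies are given in electronic energy, unless something else is named; a barrier is counted from the minimum at the reactant end of the path.

I look at the gap between C5 and C4. 3% into the stretch of the path in which the bonds change, the electronic energy at B3LYP-D3(BJ)/def2-SVP in the gas phase stands at 9.6 kcal/mol above the minimum at the reactant end of the path; C5-C4 is 2.78 Å long (bond order 0.14).

Where does the transition state lie? The transition state comes at 32% of the stretch of the path in which the bonds change. What does C5-C4 look like there? 32% into the stretch of the path in which the bonds change, the electronic energy at B3LYP-D3(BJ)/def2-SVP in the gas phase stands at 13.1 kcal/mol above the minimum at the reactant end of the path; C5-C4 is 2.45 Å long (bond order 0.31).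

How high is the barrier? The climb comes out as a barrier in electronic energy above the minimum at the reactant end of the path at B3LYP-D3(BJ)/def2-SVP in the gas phase that comes to 13.1 kcal/mol. Beside it stands a barrier in electronic energy above the minimum at the reactant end of the path at ωB97M-V/def2-TZVP//B3LYP-D3(BJ)/def2-SVP in the gas phase that comes to 9.9 kcal/mol.

How far has the bond change come at the transition state? Judged by how far the bond change has come at the transition state, 24% (under 40% early, over 60% late), the transition state is early; the per cent of the stretch says where it lies on the way, which is another measure. The path has a single stage.

Where does C5-C4 reach the midpoint of its change? C5-C4 reaches half of its change at 51% of the stretch of the path in which the bonds change.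

I turn again to C5-C4. 96% into the stretch of the path in which the bonds change, the electronic energy at B3LYP-D3(BJ)/def2-SVP in the gas phase stands at 25.2 kcal/mol below the minimum at the reactant end of the path; C5-C4 is 1.68 Å long (bond order 0.94).

The point at 96% of that stretch is not the path's end: its energy stands 16.3 kcal/mol above the minimum at the product end of the path. The calculation gives a reaction energy in electronic energy between the minima at the two ends of the path at B3LYP-D3(BJ)/def2-SVP in the gas phase that comes to -41.5 kcal/mol. This step's reaction energy is better taken from ωB97M-V/def2-TZVP, which on the same geometries gives -49.9 kcal/mol.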